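Student: In `Oc1ccc(C2C=CC=C2)cc1`, a hydrogen moves from one ring carbon to its neighbour; how does that shift look when you follow it along the path, and how high is the barrier?

Let us begin with what the drawing shows. Here is the reaction with labels on the reacting atoms: `Oc1ccc([C@@H:5]2[CH:2]=[CH:6][CH:3]=[CH:1]2)cc1>>Oc1ccc([C:5]2=[CH:2][CH:6]=[CH:3][CH2:1]2)cc1`. The reactant has a ring of five carbons. C5 is the saturated carbon of that ring. It carries H5 and also the benzene ring, which bears a hydroxyl group at the position opposite to the point of attachment. C5 is joined to C2 on one side and to C1 on the other. The two double bonds of the ring are drawn at C2-C6 and at C3-C1, with C6-C3 as the single bond between them.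

In the product `Oc1ccc([C:5]2=[CH:2][CH:6]=[CH:3][CH2:1]2)cc1`, the former H5 sits on C1, which has become the saturated carbon. So H5-C5 breaks and H5-C1 forms. The ring bonds are redrawn as well. C5-C2 rises to a double bond, C2-C6 drops to a single bond, C6-C3 rises to a double bond, and C3-C1 drops to a single bond. The aryl group now stands on a carbon of a double bond.

That leaves several questions. Where on the path does the transition state lie? Do the bonds change in one go or in separate phases? How high is the climb?

Two conventions are needed for what comes next. On bonding, bond orders are Wiberg bond orders in the IAO basis. On energies, unless something else is named, an energy here is an electronic energy at B3LYP-D3(BJ)/def2-SVP in the gas phase, and a barrier is counted from the minimum at the reactant end of the path.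

Now walk along the path from the reactant end, and keep your eye on H5 and its two carbon partners. Near the start of the stretch, look at how long each contact to H5 is: 6% into the stretch of the path in which the bonds change, the electronic energy at B3LYP-D3(BJ)/def2-SVP in the gas phase stands at 9.1 kcal/mol above the minimum at the reactant end of the path; H5-C1 is 1.89 Å long (bond order 0.04), H5-C5 is 1.13 Å long (0.82).

Next, go to the top of the profile and look at the same two distances and bond orders again. There, 51% into that stretch the energy stands at 23.1 kcal/mol; H5-C1 is 1.34 Å long (bond order 0.41), H5-C5 is 1.29 Å long (0.46).

As for the place of the saddle point, the transition state comes at 51% of the stretch of the path in which the bonds change, and judged by how far the bond changes have come, the transition state is central.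

What about the two bonds to H5, each taken by itself? In the calculation, H5-C5 is half changed at 51% of the stretch of the path in which the bonds change, and H5-C1 is half changed at 54% of that stretch.

On the question of phases, along the path the bonds change in one stage.

That brings us to your second question, the height. The path itself has a 23.1 kcal/mol barrier in electronic energy above the minimum at the reactant end of the path at B3LYP-D3(BJ)/def2-SVP in the gas phase. A single-point energy on the same geometries yields a 24.1 kcal/mol barrier in electronic energy above the minimum at the reactant end of the path at ωB97M-V/def2-TZVP//B3LYP-D3(BJ)/def2-SVP in the gas phase.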